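Start with the drawing: `O=c1o[cH:3][cH:7][cH:4][cH:1]1.COB(OC)[CH:5]=[CH2:8]>>COB(OC)[C@H:5]1[C@@H:1]2C(=O)O[C@@H:3]([CH:7]=[CH:4]2)[CH2:8]1`. In the ring of `O=c1[cH:1][cH:4][cH:7][cH:3]o1`, C3 carries the ring oxygen, C1 sits next to the carbonyl carbon, and C4 and C7 lie between them. In `[CH2:8]=[CH:5]B(OC)OC`, C5 carries the boron with its two methoxy groups, and C8 is a plain methylene end.

As drawn, from left to right, this step is a Diels-Alder reaction of a 2-pyrone with an alkene.

The drawing tells us what must change. C1-C5 forms and C3-C8 forms. C5-C8 drops to a single bond, C1-C4 and C7-C3 drop to single bonds, and C4-C7 rises to a double bond. In the product the carbonyl carbon and the ring oxygen form a two-atom bridge between C1 and C3.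

The forecaster reasoned that the main cost would be the delocalisation lost from the ring and the making of the bridged bicycle. It thought the boron would make the alkene only mildly poor in electrons, with the methoxy groups damping its pull. It judged that a diene locked in such a ring should react reluctantly without heating. The forecaster reasoned that two new single bonds in place of two pi bonds should bring a large gain, and that the lost delocalisation and the bridged bicycle would erode it. It expected the step to stay moderately downhill.

Now the height of the climb. Unless something else is named, an energy here is an electronic energy at ωB97M-V/def2-TZVP on geometries from B3LYP-D3(BJ)/def2-SVP in the gas phase, and a barrier is counted from the separated molecules. The calculation arrives at a barrier in electronic energy above the separated molecules at ωB97M-V/def2-TZVP//B3LYP-D3(BJ)/def2-SVP in the gas phase that comes to 14.4 kcal/mol. The blind forecast of 24.0 kcal/mol for the barrier in electronic energy above the separated molecules at ωB97M-V/def2-TZVP//B3LYP-D3(BJ)/def2-SVP in the gas phase lies 9.6 kcal/mol over the calculated value.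

That figure is one of several for the same saddle point. Zero-point motion comes in next, giving a barrier in electronic energy with zero-point energy above the separated molecules at ωB97M-V/def2-TZVP//B3LYP-D3(BJ)/def2-SVP in the gas phase that comes to 16.2 kcal/mol. The enthalpy of activation is the heat that must go in at constant pressure to bring the molecules to the saddle point. On that count the step has a barrier in enthalpy above the separated molecules at ωB97M-V/def2-TZVP//B3LYP-D3(BJ)/def2-SVP in the gas phase that comes to 15.3 kcal/mol. Free energy brings a barrier in free energy (harmonic, 1 atm) above the separated molecules at ωB97M-V/def2-TZVP//B3LYP-D3(BJ)/def2-SVP in the gas phase that comes to 30.2 kcal/mol. The low modes get their own treatment in a barrier in free energy (low modes after Grimme, 1 atm) above the separated molecules at ωB97M-V/def2-TZVP//B3LYP-D3(BJ)/def2-SVP in the gas phase that comes to 30.6 kcal/mol. A change of standard state gives a barrier in free energy (harmonic, 1 M) above the separated molecules at ωB97M-V/def2-TZVP//B3LYP-D3(BJ)/def2-SVP in the gas phase that comes to 28.3 kcal/mol. With both choices made, the step shows a barrier in free energy (low modes after Grimme, 1 M) above the separated molecules at ωB97M-V/def2-TZVP//B3LYP-D3(BJ)/def2-SVP in the gas phase that comes to 28.7 kcal/mol.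

The structures can also stay put while the method changes. Keeping the structures of the saddle point and of the minima on both sides as B3LYP-D3(BJ)/def2-SVP gave them, the barrier in electronic energy above the separated molecules in the gas phase is 10.0 kcal/mol at B3LYP-D3(BJ)/def2-SVP, 21.0 kcal/mol at B3LYP/6-31G(d), 12.3 kcal/mol at M06-2X/6-311+G(d,p), 10.7 kcal/mol at M06-2X/6-31G(d) and 14.4 kcal/mol at ωB97M-V/def2-TZVP. Taken one at a time, going from B3LYP-D3(BJ)/def2-SVP to B3LYP/6-31G(d)//B3LYP-D3(BJ)/def2-SVP, in electronic energy in the gas phase, raises the barrier, counted from the separated molecules, by 11.0 kcal/mol. In the second case, going from B3LYP-D3(BJ)/def2-SVP to M06-2X/6-311+G(d,p)//B3LYP-D3(BJ)/def2-SVP, in electronic energy in the gas phase, raises the barrier, counted from the separated molecules, by 2.3 kcal/mol. In the third, going from B3LYP-D3(BJ)/def2-SVP to M06-2X/6-31G(d)//B3LYP-D3(BJ)/def2-SVP, in electronic energy in the gas phase, moves the barrier, counted from the separated molecules, by 0.7 kcal/mol, which counts as about the same.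

Now the product, `COB(OC)[C@@H]1C[C@@H]2C=C[C@H]1C(=O)O2`. The path shows a -22.1 kcal/mol reaction energy in electronic energy between the minima at the two ends of the path at ωB97M-V/def2-TZVP//B3LYP-D3(BJ)/def2-SVP in the gas phase. The step also carries a -15.0 kcal/mol reaction energy in electronic energy between the minima at the two ends of the path at B3LYP-D3(BJ)/def2-SVP in the gas phase. The two sides show a -29.7 kcal/mol reaction energy in electronic energy between the separate, relaxed molecules of the two sides at ωB97M-V/def2-TZVP//B3LYP-D3(BJ)/def2-SVP in the gas phase. The blind forecast of -22.0 kcal/mol for the reaction energy in electronic energy between the separate, relaxed molecules of the two sides at ωB97M-V/def2-TZVP//B3LYP-D3(BJ)/def2-SVP in the gas phase lies 7.7 kcal/mol over the calculated value.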